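Let us begin with what the drawing of `C#C[C@@H](C)[CH2:6][C:9]#[N:8]` tells us. C6 is a methylene carbon. On one side it is bonded to the stereocentre, which carries a methyl group and a terminal ethynyl group; on the other side it is bonded to C9, the carbon of the cyano group, and C9 is triply bonded to N8. In the product `C#C[C@@H](C)[CH2:6][N+:8]#[C-:9]` the same methylene carbon is attached to N8, nitrogen now bears a formal positive charge, and C9 sits at the end of the chain with a formal negative charge. The ethynyl group, the methyl group and the stereocentre are drawn with the same connections on both sides of the arrow.

So two bonds change, and we write them on the board. C6-C9 breaks. C6-N8 forms. The two-atom unit made of C9 and N8 keeps its own triple bond as drawn and turns round against the methylene carbon. At the saddle point the reacting atoms C6, N8 and C9 form a ring of three atoms.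

Now we need energies, and for those a convention: barriers are counted from the minimum at the reactant end of the path; unless something else is named they are given in electronic energy, in the gas phase, at B3LYP-D3(BJ)/def2-SVP. How high is the climb to that three-membered arrangement, and where does the product end of the path lie? For the climb the calculation gives a barrier of 63.8 kcal/mol in electronic energy above the minimum at the reactant end of the path at B3LYP-D3(BJ)/def2-SVP in the gas phase. For the other end of the path it gives a reaction energy of 19.9 kcal/mol in electronic energy between the minima at the two ends of the path at B3LYP-D3(BJ)/def2-SVP in the gas phase.

The next question is how much these numbers move when the level changes. We keep the functional and basis set and ask about the dispersion term alone: at B3LYP-D3(BJ)/def2-SVP, in electronic energy, the D3(BJ) dispersion term moves the barrier, counted from the minimum at the reactant end of the path, by 0.4 kcal/mol, which counts as about the same. With that term left out the calculation gives a reaction energy of 20.2 kcal/mol in electronic energy between the minima at the two ends of the path at B3LYP/def2-SVP//B3LYP-D3(BJ)/def2-SVP in the gas phase.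

Then we change the functional and the basis set. What comes of the barrier? We find that going from B3LYP-D3(BJ)/def2-SVP to M06-2X/def2-TZVP//B3LYP-D3(BJ)/def2-SVP, in electronic energy in the gas phase, lowers the barrier, counted from the minimum at the reactant end of the path, by 4.4 kcal/mol. For the two ends of the path this second functional gives a reaction energy of 19.9 kcal/mol in electronic energy between the minima at the two ends of the path at M06-2X/def2-TZVP//B3LYP-D3(BJ)/def2-SVP in the gas phase.

One functional remains on our board. Here the calculation says that going from B3LYP-D3(BJ)/def2-SVP to ωB97M-V/def2-TZVP//B3LYP-D3(BJ)/def2-SVP, in electronic energy in the gas phase, lowers the barrier, counted from the minimum at the reactant end of the path, by 5.2 kcal/mol. Beside it stands a reaction energy of 20.4 kcal/mol in electronic energy between the minima at the two ends of the path at ωB97M-V/def2-TZVP//B3LYP-D3(BJ)/def2-SVP in the gas phase.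

Let us put all the barriers in one line before we wipe the board: on the geometries optimised at B3LYP-D3(BJ)/def2-SVP, the saddle point's and those of the minima on both sides, the barrier in electronic energy above the minimum at the reactant end of the path in the gas phase comes to 64.1 kcal/mol at B3LYP/def2-SVP, 59.4 kcal/mol at M06-2X/def2-TZVP, 58.6 kcal/mol at ωB97M-V/def2-TZVP and 63.8 kcal/mol at B3LYP-D3(BJ)/def2-SVP.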